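`[CH:2]#[N+:7][O-:5].CS[CH:9]=[CH2:4]`

Start with the ring in which the bonds change: at the saddle point of this step, five reacting atoms form it, namely C2, N7, O5, C9 and C4. Which molecules bring those atoms? Here is the reaction as drawn: `[CH:2]#[N+:7][O-:5].CS[CH:9]=[CH2:4]>>CS[C@H:9]1[O:5][N:7]=[CH:2][CH2:4]1`.

As drawn, from left to right, this step is a 1,3-dipolar cycloaddition of a nitrile oxide to an alkene.

Take the two molecules one at a time. In `[CH:2]#[N+:7][O-:5]` you see a chain of three heavy atoms. C2 carries one hydrogen and a triple bond to N7, N7 bears a formal positive charge, and O5, singly bonded to N7, bears a formal negative charge. Now look at `CS[CH:9]=[CH2:4]`. C9 and C4 share a double bond. C4 is a methylene end with two hydrogens, and C9 carries one hydrogen and the sulfur of a methylthio group.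

What has to happen between them? Each end of the chain must bond to one end of the alkene. C2-C4 forms, joining the carbon end of the chain to the methylene end. O5-C9 forms, joining the oxygen end to the carbon that carries the sulfur.

And the bonds already there? C2-N7 is triple on the left and drops to a double bond on the right. C4-C9 is double on the left and drops to a single bond on the right. N7-O5 is drawn as a single bond on both sides. The methylthio group stays on C9 throughout.

What is new in `CS[C@H:9]1[O:5][N:7]=[CH:2][CH2:4]1`? You now have a five-membered ring, closed by the two new bonds, and the formal charges on N7 and O5 are gone. C9, a stereocentre as drawn, now bears O5, the sulfur, one hydrogen and C4.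

Both barriers count from the separated molecules, at B3LYP-D3(BJ)/def2-SVP in the gas phase, with geometries and harmonic frequencies of that level; in this class two molecules meet at the saddle point. Vibrations keep half a quantum each even at absolute zero: the zero-point energy; its change on the way to the saddle point goes into the barrier. 6.6 kcal/mol in electronic energy, 8.1 kcal/mol with zero-point energy: a correction of +1.5 kcal/mol. 1,460 reactions counted for the class: a median correction of +0.8 kcal/mol, four in five between +0.2 kcal/mol and +1.2 kcal/mol. For a further reaction of the class: its electronic barrier plus 0.8 kcal/mol, margin 0.6 kcal/mol: enough in at least four of five counted reactions. Here: 7.4 kcal/mol by the sum, 8.1 kcal/mol by the calculation: 0.7 kcal/mol apart, outside the margin.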